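`C/[N:4]=[N+:2](\C)[N-:6]C.C[C:5]#[C:1]C(F)(F)F`

Which bonds have to be made and broken among N4, N2, N6, C5 and C1 in `C/[N:4]=[N+:2](\C)[N-:6]C.C[C:5]#[C:1]C(F)(F)F>>C[N:4]1[N:2](C)[N:6](C)[C:1](C(F)(F)F)=[C:5]1C`?

The step drawn here, read from left to right, is a 1,3-dipolar cycloaddition of an azimine to an alkyne.

What are the two molecules on the left? The azimine `C/[N:4]=[N+:2](\C)[N-:6]C` is an open chain of three nitrogens, N4, N2 and N6, with a methyl group on each. N4 is double-bonded to N2, N2 carries the formal positive charge, and N6 carries the formal negative one. The alkyne `C[C:5]#[C:1]C(F)(F)F` has a triple bond between C5 and C1; C5 bears a methyl group and C1 a trifluoromethyl group.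

What is new on the right? Two bonds form, N4-C5 and N6-C1. They join the two ends of the nitrogen chain to the two alkyne carbons, so a five-membered ring closes, made of N4, N2, N6, C1 and C5. This ring is the product `CC1=C(C(F)(F)F)N(C)N(C)N1C`, a neutral molecule with no formal charges.

What is gone? No bond breaks outright. N4-N2 drops to a single bond, and C5-C1, triple on the left, stands as a double bond in the ring. The formal charges of N2 and N6 have disappeared.

The geometries come from B3LYP-D3(BJ)/def2-SVP and stay the same at both levels; electronic energies in the gas phase are used throughout; by reaction energy is meant the difference between the separate, relaxed molecules of the two sides. At M06-2X/def2-TZVP this step's reaction energy is -53.9 kcal/mol; at ωB97M-V/def2-TZVP it is -56.7 kcal/mol, a shift of -2.8 kcal/mol. Over 413 counted steps of this class, the same change of level shifts the reaction energy by -2.8 kcal/mol in the median, by -3.7 kcal/mol to -1.8 kcal/mol in eight of ten; this step, one of those counted, lies inside that span. On a further step of the class, the reaction energy at ωB97M-V/def2-TZVP is estimated as the one at M06-2X/def2-TZVP less 2.8 kcal/mol, give or take 1.0 kcal/mol, that span's farthest reach from its median; that margin is on the change of level alone. On this step -53.9 kcal/mol less 2.8 kcal/mol gives -56.7 kcal/mol, which is the value computed at ωB97M-V/def2-TZVP to the tenth.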